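At the reactant end of the path, before any bond has started to change, the molecule is a four-membered carbocycle carrying a carbonyl group, `O=[C:8]1[CH:5]=[C:6](c2ccncc2)[C@@H:7]1Cl`. The other end of the path is an open chain, `O=[C:8]=[CH:5]/[C:6](c1ccncc1)=[CH:7]/Cl`. As drawn, from left to right, this step is an electrocyclic ring opening of a cyclobutenone to a vinylketene.

Reading around the ring of the reactant gives four carbon atoms in sequence. C8 is the carbonyl carbon and carries the oxygen. C5 is joined to C8 and bears one hydrogen. C6 is joined to C5 by the double bond drawn in the ring and bears a pyridyl group, linked through the ring carbon opposite the pyridine nitrogen. C7 lies between C6 and C8 and bears one hydrogen and one chlorine; it is the stereocentre drawn in the reactant. The chlorine thus stands on the saturated ring carbon next to the carbonyl group, and the pyridyl group stands on the alkene carbon next to that chlorine-bearing carbon. The alkene carbon on the other side, next to the carbonyl group, bears hydrogen alone.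

One bond breaks: C8-C7, the single bond between the carbonyl carbon and the chlorine-bearing carbon. With it the four-membered ring is lost. C8-C5 rises to a double bond, and C8 then carries two double bonds, one to oxygen and one to C5, the cumulated unit of the vinylketene. C6-C7 rises to a double bond, and the chlorine-bearing carbon becomes an alkene carbon. C5-C6 drops to a single bond, which links the cumulated unit to the alkene. Every pair of atoms bonded in the product is already bonded in the reactant, and the remaining change lies in the bond orders drawn along the chain of C8, C5, C6 and C7. Each substituent stays on its atom: the chlorine on C7, the pyridyl group on C6, the hydrogen on C5, the oxygen on C8. In the product the pyridyl group stands on the inner alkene carbon, C6, and the chlorine on the terminal one, C7. The stereocentre at C7 is gone, and the C6-C7 double bond is drawn with a defined geometry.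

At B3LYP-D3(BJ)/def2-SVP in the gas phase: electronic energies, counted from the minimum at the reactant end of the path; a bond's progress is the share made of its change in Wiberg bond order between the path's two ends. The step has a barrier of 23.1 kcal/mol and a reaction energy of +1.4 kcal/mol. The saddle point in numbers: C8-C7 2.10 Å (bond order 0.40). There the breaking bond has come 59% of its way; in its class, 632 steps computed alike, the median is 59% and eight of ten lie between 56% and 63%: this step lies inside that span. Up to a reaction energy of -1.5 kcal/mol, their median, these steps make up the half with the lower reaction energies, with saddle points at a median of 58%; the other half at 60%: in this class the bonds have come less far at the saddle points of the steps with the lower reaction energies; this step is of the half with the higher reaction energies. Three classes, computed alike and ordered by their median reaction energies, each with that median and, behind it, the median of how far the bonds have come at its saddle points: a 1,3-dipolar cycloaddition of a nitrile sulfide to an alkene, 410 steps: -33.6 kcal/mol, 27%; a hetero-Diels-Alder reaction of a diene with a heterodienophile, 614 steps: -15.4 kcal/mol, 43%; this step's class, 632 steps: -1.5 kcal/mol, 59%. On a next step of this step's class allow for 4 points to either side of the class's median: eight of ten or more of its steps lie within that; less far the lower that next step's reaction energy. At the more reliable ωB97M-V/def2-TZVP the median reaction energy for the 1,3-dipolar cycloaddition of a nitrile sulfide to an alkene would be about -44 kcal/mol in place of -33.6 kcal/mol.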